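Let us write the bonds on the board, starting from the drawing: `C/[N+:9]([O-:1])=[CH:6]/C1CC1.C[C:7](C(=O)C(F)(F)F)=[CH2:8]>>C[N:9]1[O:1][CH2:8][C@:7](C)(C(=O)C(F)(F)F)[C@@H:6]1C1CC1`. Two bonds have to be made, C6-C7 and O1-C8. Two double bonds give way for them: C6-N9 drops to a single bond, and C7-C8 drops to a single bond. As drawn, from left to right, this step is a 1,3-dipolar cycloaddition of a nitrone to an alkene.

Look at the left side. In the first molecule N9 carries a formal positive charge and O1 a formal negative charge, and N9 also holds a methyl group. C6 carries the cyclopropyl ring and one hydrogen. In the second molecule C8 is a methylene end, and C7 holds a methyl group and the trifluoroacetyl group. On the right both formal charges are gone, and N9, O1, C8, C7 and C6 make up a five-membered ring. C7 now has four carbon neighbours.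

We follow one saddle point, the exo one with the trifluoroacetyl carbonyl s-cis to the reacting C7-C8 double bond. It and the minima on both sides are optimised at B3LYP-D3(BJ)/def2-SVP, and every other level in this discussion is a single point on those same geometries. We have three questions. How high is the saddle point above the separated molecules? How high is it above the complex of the two partners? And how far do these numbers differ from level to level?

Before any number we fix the convention: unless something else is named, an energy here is an electronic energy at B3LYP-D3(BJ)/def2-SVP in the gas phase and a barrier is counted from the separated molecules. The step has a 1.9 kcal/mol barrier above the separated molecules, in electronic energy at B3LYP-D3(BJ)/def2-SVP in the gas phase. We also have a second starting point on the board, with a 12.9 kcal/mol barrier above the complex of the two partners, in electronic energy at B3LYP-D3(BJ)/def2-SVP in the gas phase. Counted from the complex of the two partners the barrier in electronic energy at B3LYP-D3(BJ)/def2-SVP in the gas phase is 11.0 kcal/mol higher than counted from the separated molecules. One caution: in a basis of this size each partner borrows the other's basis functions once the two are close, which lowers the complex and the transition state by a few kcal/mol against the separated molecules (basis-set superposition).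

Now we leave every geometry as it is and go on down the board. The next entry on the board is a 1.5 kcal/mol barrier above the separated molecules, in electronic energy at M06-2X/6-31G(d)//B3LYP-D3(BJ)/def2-SVP in the gas phase. From the second starting point, the same single point yields an 11.3 kcal/mol barrier above the complex of the two partners, in electronic energy at M06-2X/6-31G(d)//B3LYP-D3(BJ)/def2-SVP in the gas phase. The remaining single point brings a 10.2 kcal/mol barrier above the separated molecules, in electronic energy at ωB97X-D/def2-TZVP//B3LYP-D3(BJ)/def2-SVP in the gas phase.

Now the two ends of the path, the two molecules on the left and the ring on the right. The entry for the geometry's own level is a reaction energy that comes to -24.2 kcal/mol between the separate, relaxed molecules of the two sides, in electronic energy at B3LYP-D3(BJ)/def2-SVP in the gas phase. Next stands a reaction energy that comes to -34.9 kcal/mol between the separate, relaxed molecules of the two sides, in electronic energy at M06-2X/6-31G(d)//B3LYP-D3(BJ)/def2-SVP in the gas phase. The remaining entry is a reaction energy that comes to -23.2 kcal/mol between the separate, relaxed molecules of the two sides, in electronic energy at ωB97X-D/def2-TZVP//B3LYP-D3(BJ)/def2-SVP in the gas phase.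

Last come the differences between the barriers, each set against the level of the geometry and taken in the same order of levels. From B3LYP-D3(BJ)/def2-SVP to M06-2X/6-31G(d)//B3LYP-D3(BJ)/def2-SVP the barrier, counted from the separated molecules, moves by 0.4 kcal/mol: the two values count as about the same; both barriers are in electronic energy in the gas phase. From B3LYP-D3(BJ)/def2-SVP to ωB97X-D/def2-TZVP//B3LYP-D3(BJ)/def2-SVP the barrier, counted from the separated molecules, rises by 8.3 kcal/mol; both barriers are in electronic energy in the gas phase.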